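Notes to self on this step: `N#Cc1cccc(-c2cc[c:8]([N:7]=[N+:2]=[N-:4])[n:1]c2)c1>>N#Cc1cccc(-c2cc[c:8]3[n:7][n:2][n:4][n:1]3c2)c1`.

One bond has to be made, N1-N4, between the end nitrogen of the azide group and the ring nitrogen, and nothing has to be broken as drawn. Walk along the atoms: N1 is bonded to C8, C8 carries N7, N7 is bonded to N2, and N2 to N4. The chain has N1 at one end and N4 at the other, so joining those two closes a ring. That new ring is five-membered, made of C8, N7, N2, N4 and N1, and it is fused onto the six-membered ring that carries the cyanophenyl group. The left side is drawn with a formal plus on N2 and a formal minus on N4; the right side is drawn with neither. The cyano group and its benzene ring stand outside the reacting atoms. The step drawn here, read from left to right, is an azide-tetrazole ring closure.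

The saddle point and the minima on both sides were optimised at B3LYP-D3(BJ)/def2-SVP, and each other level in these notes is a single point on those structures. Three questions to keep open: how high is the barrier at that level, what does the reaction energy come to, and how far do those two numbers differ from level to level?

What follows is electronic energy at B3LYP-D3(BJ)/def2-SVP in the gas phase wherever nothing else is named, with each barrier counted from the reactant at its lowest located minimum. Taking that level as the starting place, the ring closure has a 21.0 kcal/mol barrier in electronic energy above the reactant at its lowest located minimum at B3LYP-D3(BJ)/def2-SVP in the gas phase. For the balance between the two sides, the calculation has a reaction energy of 2.5 kcal/mol in electronic energy between the separate, relaxed molecules of the two sides at B3LYP-D3(BJ)/def2-SVP in the gas phase.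

The next level keeps the basis set and leaves off the dispersion term: B3LYP/def2-SVP. That single point gives a 21.7 kcal/mol barrier in electronic energy above the reactant at its lowest located minimum at B3LYP/def2-SVP//B3LYP-D3(BJ)/def2-SVP in the gas phase. Its counterpart for the two sides is a reaction energy of 3.3 kcal/mol in electronic energy between the separate, relaxed molecules of the two sides at B3LYP/def2-SVP//B3LYP-D3(BJ)/def2-SVP in the gas phase. At B3LYP-D3(BJ)/def2-SVP, in electronic energy, the D3(BJ) dispersion term moves the barrier, counted from the reactant at its lowest located minimum, by 0.6 kcal/mol, which counts as about the same.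

Now the dispersion term is back and the basis set is swapped, which makes B3LYP-D3(BJ)/6-31G(d). The ring closure there has an 18.2 kcal/mol barrier in electronic energy above the reactant at its lowest located minimum at B3LYP-D3(BJ)/6-31G(d)//B3LYP-D3(BJ)/def2-SVP in the gas phase. The two sides come to a reaction energy of -1.0 kcal/mol in electronic energy between the separate, relaxed molecules of the two sides at B3LYP-D3(BJ)/6-31G(d)//B3LYP-D3(BJ)/def2-SVP in the gas phase. In terms of the shift, going from B3LYP-D3(BJ)/def2-SVP to B3LYP-D3(BJ)/6-31G(d)//B3LYP-D3(BJ)/def2-SVP, in electronic energy in the gas phase, lowers the barrier, counted from the reactant at its lowest located minimum, by 2.8 kcal/mol.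

Then a different functional and a different basis set in one move: M06-2X/6-311+G(d,p). This single point gives a 23.0 kcal/mol barrier in electronic energy above the reactant at its lowest located minimum at M06-2X/6-311+G(d,p)//B3LYP-D3(BJ)/def2-SVP in the gas phase. For the two sides it gives a reaction energy of -1.3 kcal/mol in electronic energy between the separate, relaxed molecules of the two sides at M06-2X/6-311+G(d,p)//B3LYP-D3(BJ)/def2-SVP in the gas phase. Going from B3LYP-D3(BJ)/def2-SVP to M06-2X/6-311+G(d,p)//B3LYP-D3(BJ)/def2-SVP, in electronic energy in the gas phase, raises the barrier, counted from the reactant at its lowest located minimum, by 2.0 kcal/mol.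

The remaining single point is PBE0-D3(BJ)/def2-TZVP. The ring closure has a 20.4 kcal/mol barrier in electronic energy above the reactant at its lowest located minimum at PBE0-D3(BJ)/def2-TZVP//B3LYP-D3(BJ)/def2-SVP in the gas phase. The two sides stand at a reaction energy of -3.2 kcal/mol in electronic energy between the separate, relaxed molecules of the two sides at PBE0-D3(BJ)/def2-TZVP//B3LYP-D3(BJ)/def2-SVP in the gas phase. Going from B3LYP-D3(BJ)/def2-SVP to PBE0-D3(BJ)/def2-TZVP//B3LYP-D3(BJ)/def2-SVP, in electronic energy in the gas phase, moves the barrier, counted from the reactant at its lowest located minimum, by 0.6 kcal/mol, which counts as about the same.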